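Which groups sit on the reacting atoms in `CC[C:9]#[N+:2][CH2-:5].C/[CH:8]=[CH:7]\OC(F)(F)F>>CC[C:9]1=[N:2][CH2:5][C@H:8](C)[C@@H:7]1OC(F)(F)F`? In the molecule that holds N2, C9 carries an ethyl group and C5 is a methylene end; N2 stands between them with a formal positive charge, and C5 has the formal negative charge. In the alkene, C7 and C8 share the double bond. C7 carries the trifluoromethoxy group, C8 carries a methyl group, and each of the two has one hydrogen.

Which bonds must change to reach the right-hand side? Two bonds form, C9-C7 and C5-C8, while C9-N2 drops from a triple to a double bond and C7-C8 drops to a single bond. C9, with its ethyl group, ends up bonded to C7, with its trifluoromethoxy group. C8, with its methyl group, ends up bonded to C5. The product holds a five-membered ring.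

The step drawn here, read from left to right, is a 1,3-dipolar cycloaddition of a nitrile ylide to an alkene.

How high is the saddle point of this step, and by how much does that number differ from level to level? The saddle point and the minima on both sides were optimised at B3LYP-D3(BJ)/def2-SVP, and each further level is a single point on those geometries. Unless something else is named, barriers are counted from the separated molecules and given in electronic energy, in the gas phase, at B3LYP-D3(BJ)/def2-SVP.

What is the barrier at the geometry's own level? The calculation gives a barrier that comes to 4.7 kcal/mol above the separated molecules, in electronic energy at B3LYP-D3(BJ)/def2-SVP in the gas phase. And the step as a whole, from one side of the arrow to the other? It comes out with a reaction energy of -71.4 kcal/mol between the separate, relaxed molecules of the two sides, in electronic energy at B3LYP-D3(BJ)/def2-SVP in the gas phase.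

Next comes a level built on the same parent functional, with a different basis set. What does B3LYP/6-31G(d) give for this saddle point? On those geometries the calculation finds a barrier that comes to 10.6 kcal/mol above the separated molecules, in electronic energy at B3LYP/6-31G(d)//B3LYP-D3(BJ)/def2-SVP in the gas phase. With B3LYP-D3(BJ)/def2-SVP as the reference, B3LYP/6-31G(d)//B3LYP-D3(BJ)/def2-SVP gives a barrier, counted from the separated molecules, that is 5.9 kcal/mol higher, in electronic energy in the gas phase. For the step as a whole, the figure is a reaction energy of -66.8 kcal/mol between the separate, relaxed molecules of the two sides, in electronic energy at B3LYP/6-31G(d)//B3LYP-D3(BJ)/def2-SVP in the gas phase.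

One level remains, and both its functional and its basis set are different ones. What does ωB97M-V/def2-TZVP give for the same saddle point? On the same geometries the step has a barrier that comes to 7.6 kcal/mol above the separated molecules, in electronic energy at ωB97M-V/def2-TZVP//B3LYP-D3(BJ)/def2-SVP in the gas phase. For the step as a whole, it has a reaction energy of -77.8 kcal/mol between the separate, relaxed molecules of the two sides, in electronic energy at ωB97M-V/def2-TZVP//B3LYP-D3(BJ)/def2-SVP in the gas phase. With B3LYP-D3(BJ)/def2-SVP as the reference, ωB97M-V/def2-TZVP//B3LYP-D3(BJ)/def2-SVP gives a barrier, counted from the separated molecules, that is 2.9 kcal/mol higher, in electronic energy in the gas phase.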